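`Fc1cc(F)cc([C:4]2(c3cc(F)cc(F)c3)[N:6]=[N:8][CH2:2][S:5]2)c1`

Let us begin with what sits where on the board. C4 carries two difluorophenyl rings, each with fluorine at both meta positions, and it is bonded to S5 and N6. C2 is a bare methylene between S5 and N8. The central ring is five-membered. It runs through C4, N6, N8, C2 and S5, with a double bond between N6 and N8. Here is the step as we draw it: `Fc1cc(F)cc([C:4]2(c3cc(F)cc(F)c3)[N:6]=[N:8][CH2:2][S:5]2)c1>>Fc1cc(F)cc([C-:4](c2cc(F)cc(F)c2)[S+:5]=[CH2:2])c1.[N:6]#[N:8]`. As drawn, from left to right, this step is a loss of dinitrogen from a 2,5-dihydro-1,3,4-thiadiazole to a reactive thiocarbonyl ylide, which goes on to a thiirane in the Barton-Kellogg olefination.

Reading the two sides against each other, we see two bonds break, C2-N8 and N6-C4. N8-N6 rises to a triple bond and leaves as dinitrogen, and C2-S5 gains double-bond character. On the right, C4 carries a formal negative charge and S5 a formal positive one.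

What should the two ring carbons do? From these structures one would expect the two ends of the ring to behave differently. The forecaster reasoned that negative charge at C4 would spread over both aryl rings. It thought that C2 would have only the neighbouring sulfur to help. The forecaster expected N6-C4 to stretch first and C2-N8 to let go once N8-N6 had much of its triple-bond character. The forecaster concluded that the path would run in two stages. It reasoned that the loss of dinitrogen should be strongly favoured and that the transition state would therefore be early. The forecaster assumed that this ring would lose nitrogen on gentle warming, and it guessed a barrier from that. The electron-withdrawing aryl groups should lower that barrier somewhat, in the forecaster's view.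

Now we take the path from the reactant end. Unless something else is named, an energy here is an electronic energy at B3LYP-D3(BJ)/def2-SVP in the gas phase, and a barrier is counted from the minimum at the reactant end of the path. By bond order is meant the Wiberg bond order in the IAO basis, by charge the IAO charge. We keep our eyes on C2-N8 and N6-C4. 1% into the stretch of the path in which the bonds change, the electronic energy at B3LYP-D3(BJ)/def2-SVP in the gas phase stands at 4.0 kcal/mol above the minimum at the reactant end of the path; C2-N8 is 1.47 Å long (bond order 1.00), N6-C4 is 1.61 Å long (0.86).

Where does the transition state lie on this stretch? The transition state lies at 50% of the stretch of the path in which the bonds change. On the placing of the saddle point, the blind forecast that the transition state would be early does not hold: the two breaking bonds have made 55% of their change in bond order at the transition state, on average: by that measure (under 40% early, over 60% late) it is central; where it lies on the way, in per cent of the stretch, is another measure. The sequence next: the blind forecast that N6-C4 would change before C2-N8 along the path has the numbers leaning in its favour: they put N6-C4 ahead at the start of the stretch, though not by enough on every measure for a firm call. The forecast that the path would run in two stages does not hold: along the path the bonds change in one stage.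

How high is the climb? The calculation finds a 24.9 kcal/mol barrier in electronic energy above the minimum at the reactant end of the path at ωB97M-V/def2-TZVP//B3LYP-D3(BJ)/def2-SVP in the gas phase. Beside it stands a 19.5 kcal/mol barrier in electronic energy above the minimum at the reactant end of the path at B3LYP-D3(BJ)/def2-SVP in the gas phase. The blind forecast of 26.0 kcal/mol for the barrier in electronic energy above the minimum at the reactant end of the path at B3LYP-D3(BJ)/def2-SVP in the gas phase came out 6.5 kcal/mol too high.

We turn to C2-N8 and N6-C4 once more. 97% into the stretch of the path in which the bonds change, the electronic energy at B3LYP-D3(BJ)/def2-SVP in the gas phase stands at 4.3 kcal/mol above the minimum at the reactant end of the path; C2-N8 is 2.61 Å long (bond order 0.07), N6-C4 is 2.60 Å long (0.06). The point at 97% of that stretch is not the path's end: its energy stands 5.6 kcal/mol above the minimum at the product end of the path. The step has a reaction energy of -1.3 kcal/mol in electronic energy between the minima at the two ends of the path at B3LYP-D3(BJ)/def2-SVP in the gas phase.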